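Let us put the step on the board: `CC(C)(OC(F)(F)F)[C:2]#[CH:9].C[S:7][OH:6]>>CC(C)(OC(F)(F)F)/[CH:2]=[CH:9]/[S@:7](C)=[O:6]`. On the alkyne, C9 is the terminal carbon and carries one hydrogen, while C2 is bonded to a quaternary carbon bearing two methyl groups and a trifluoromethoxy group. In the other partner, S7 carries a methyl group and O6, and O6 carries H6. On the right of the arrow, the former H6 is bonded to C2 and S7 to C9. C2 and C9 are drawn with a triple bond on the left and a double bond on the right, and S7 is drawn double-bonded to O6. Reading the labels across, C2-H6 forms, C9-S7 forms and O6-H6 breaks. As drawn, from left to right, this step is a syn addition of a sulfenic acid to an alkyne over five centres, giving the vinyl sulfoxide.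

How high is the barrier of this step? And when we quote it, from which starting point do we count, and with which level of theory? Here we read every energy as electronic energy at ωB97M-V/def2-TZVP on geometries from B3LYP-D3(BJ)/def2-SVP in the gas phase unless the sentence names something else, and every barrier as measured from the separated molecules. On that footing, the calculation gives an 11.0 kcal/mol barrier at ωB97M-V/def2-TZVP//B3LYP-D3(BJ)/def2-SVP in the gas phase, in electronic energy, above the separated molecules.

The two partners also form a complex at the reactant end of the path, and that minimum is a starting point of its own. Counted from there, the same saddle point carries a 16.7 kcal/mol barrier at ωB97M-V/def2-TZVP//B3LYP-D3(BJ)/def2-SVP in the gas phase, in electronic energy, above the complex of the two partners. How far apart do these two zeros lie at the level of the geometries? In the calculation, counted from the complex of the two partners the barrier in electronic energy at B3LYP-D3(BJ)/def2-SVP in the gas phase is 9.1 kcal/mol higher than counted from the separated molecules. One caution: in a basis of this size each partner borrows the other's basis functions once the two are close, which lowers the complex and the transition state by a few kcal/mol against the separated molecules (basis-set superposition).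

Now we keep the geometries and change only the method and basis set. Side by side, on the geometries optimised at B3LYP-D3(BJ)/def2-SVP, the saddle point's and those of the minima on both sides, the barrier in electronic energy above the separated molecules in the gas phase comes to 5.4 kcal/mol at B3LYP-D3(BJ)/def2-SVP, 7.3 kcal/mol at B3LYP-D3(BJ)/def2-TZVP, 2.7 kcal/mol at PBE0-D3(BJ)/def2-SVP, 13.4 kcal/mol at ωB97X-D/6-311+G(d,p) and 11.0 kcal/mol at ωB97M-V/def2-TZVP. We can also set each of three of these against the level of the geometries. For the first comparison, from B3LYP-D3(BJ)/def2-SVP to B3LYP-D3(BJ)/def2-TZVP//B3LYP-D3(BJ)/def2-SVP the barrier, counted from the separated molecules, rises by 1.9 kcal/mol; both barriers are in electronic energy in the gas phase. Next, from B3LYP-D3(BJ)/def2-SVP to PBE0-D3(BJ)/def2-SVP//B3LYP-D3(BJ)/def2-SVP the barrier, counted from the separated molecules, falls by 2.7 kcal/mol; both barriers are in electronic energy in the gas phase. And for the third, from B3LYP-D3(BJ)/def2-SVP to ωB97X-D/6-311+G(d,p)//B3LYP-D3(BJ)/def2-SVP the barrier, counted from the separated molecules, rises by 8.0 kcal/mol; both barriers are in electronic energy in the gas phase.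

Where does the step lead? The path ends at the vinyl sulfoxide `C[S@](=O)/C=C/C(C)(C)OC(F)(F)F`. The step has a reaction energy of -28.4 kcal/mol at ωB97M-V/def2-TZVP//B3LYP-D3(BJ)/def2-SVP in the gas phase, in electronic energy, between the minima at the two ends of the path. It also has a reaction energy of -20.0 kcal/mol at B3LYP-D3(BJ)/def2-SVP in the gas phase, in electronic energy, between the minima at the two ends of the path.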